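`FC[C:1]#[CH:7].C[S:2][OH:6]`

As drawn, a fluoromethyl group sits on C1 of the alkyne and a methyl group on S2 of its partner: `FC[C:1]#[CH:7].C[S:2][OH:6]>>C[S@:2]([C:1](CF)=[CH2:7])=[O:6]`. The step drawn here, read from left to right, is a syn addition of a sulfenic acid to an alkyne over five centres, giving the vinyl sulfoxide. C7 is the terminal alkyne carbon and bears one hydrogen of its own. In the sulfenic acid, S2 bears O6, and O6 bears H6. Two bonds form and one breaks. The new C1-S2 bond joins sulfur to the alkyne carbon that holds the fluoromethyl group. H6 passes from O6 to C7: the O6-H6 bond breaks and the C7-H6 bond forms. The S2-O6 single bond becomes a double bond, and the C7-C1 triple bond becomes a double bond in the product, where C7 is a methylene end with two hydrogens. O6 is the sulfoxide oxygen on S2, and S2 is drawn as a stereocentre. A barrier is counted from the separated molecules; the geometries are those optimised in the gas phase, and a solvent model enters by single-point energies on them; every barrier here is an electronic energy at B3LYP-D3(BJ)/def2-SVP. In the gas phase this step's barrier is 6.2 kcal/mol; in a conductor-like polarizable continuum model of toluene it is 7.7 kcal/mol, a shift of +1.5 kcal/mol with the change of medium. Taking the 338 counted steps of the class together, the same change of medium shifts the barrier by +1.8 kcal/mol in the median, and by +1.4 kcal/mol to +2.1 kcal/mol in eight of ten; this step is one of the counted; it lies within that span. Should a further step of the class come up, the estimate of the barrier in the conductor-like model of toluene is the value in the gas phase plus 1.8 kcal/mol, in most cases within 0.4 kcal/mol, the farthest that the span runs from its median; what the margin covers is the shift's spread among the counted steps, not a model's error. Taking this step as the case, 6.2 kcal/mol plus 1.8 kcal/mol is 8.0 kcal/mol, beside 7.7 kcal/mol computed in the conductor-like model of toluene, and that leaves 0.3 kcal/mol, inside the margin; the barrier in the gas phase, left as it is, lies 1.5 kcal/mol from the value computed in the conductor-like model of toluene.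

How often such an estimate holds was counted on some computed cases of the class; for further cases it may hold less often.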